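Start with what sits around the reacting atoms in this drawing: `CC(=O)O[C@@H:6]1[C:8](=O)[CH:2]=[C:7]1C>>CC(=O)O/[CH:6]=[C:7](/C)[CH:2]=[C:8]=O`. The left side holds a four-membered ring. What hangs on it? C6 carries a hydrogen and an acetoxy group, bound through its oxygen. C8 is the ring carbonyl carbon, C7 bears a methyl group, and C2 carries a hydrogen between C8 and C7. Now read across to the right side: C8-C6 breaks, C8-C2 rises to a double bond, C7-C6 rises to a double bond, and C2-C7 drops to a single bond.

As drawn, from left to right, this step is an electrocyclic ring opening of a cyclobutenone to a vinylketene.

What should the climb cost? The forecaster reasoned that the acetoxy oxygen should stabilize positive character at C6 and weaken C8-C6 by donating into it. The methyl group on C7 should help too by stabilizing the developing diene. It expected the barrier to sit below that of a cyclobutenone with no substituents.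

And the balance between the two sides? The forecaster reasoned that opening the ring would be offset by trading a carbon-carbon bond and a normal ketone for a ketene. It expected some help from the conjugated enol ester on the product side. The vinylketene should still lie above the cyclobutenone.

So how high is the saddle point? First the convention: energies are given in electronic energy at ωB97M-V/def2-TZVP//B3LYP-D3(BJ)/def2-SVP in the gas phase, unless something else is named, and a barrier is counted from the reactant at its lowest located minimum. The calculation gives a 38.1 kcal/mol barrier in electronic energy above the reactant at its lowest located minimum at ωB97M-V/def2-TZVP//B3LYP-D3(BJ)/def2-SVP in the gas phase. The blind forecast of 27.0 kcal/mol for the barrier in electronic energy above the reactant at its lowest located minimum at ωB97M-V/def2-TZVP//B3LYP-D3(BJ)/def2-SVP in the gas phase came out 11.1 kcal/mol too low.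

Now the two ends of the step. Across the whole step you get a -1.3 kcal/mol reaction energy in electronic energy between the separate, relaxed molecules of the two sides at ωB97M-V/def2-TZVP//B3LYP-D3(BJ)/def2-SVP in the gas phase. The blind forecast of 4.0 kcal/mol for the reaction energy in electronic energy between the separate, relaxed molecules of the two sides at ωB97M-V/def2-TZVP//B3LYP-D3(BJ)/def2-SVP in the gas phase came out 5.3 kcal/mol too high.

What happens if you hold the geometries still and swap the method? With the saddle point and the minima on both sides kept as optimised at B3LYP-D3(BJ)/def2-SVP, the barrier in electronic energy above the reactant at its lowest located minimum in the gas phase comes to 34.5 kcal/mol at B3LYP-D3(BJ)/def2-SVP, 35.0 kcal/mol at B3LYP/6-31G(d), 39.8 kcal/mol at ωB97X-D/def2-SVP, 38.7 kcal/mol at ωB97X-D/def2-TZVP and 38.1 kcal/mol at ωB97M-V/def2-TZVP. What does each change amount to, seen from the geometry's own method? Going from B3LYP-D3(BJ)/def2-SVP to B3LYP/6-31G(d)//B3LYP-D3(BJ)/def2-SVP, in electronic energy in the gas phase, moves the barrier, counted from the reactant at its lowest located minimum, by 0.5 kcal/mol, which counts as about the same. Next along the list, going from B3LYP-D3(BJ)/def2-SVP to ωB97X-D/def2-SVP//B3LYP-D3(BJ)/def2-SVP, in electronic energy in the gas phase, raises the barrier, counted from the reactant at its lowest located minimum, by 5.3 kcal/mol. And the third? Going from B3LYP-D3(BJ)/def2-SVP to ωB97X-D/def2-TZVP//B3LYP-D3(BJ)/def2-SVP, in electronic energy in the gas phase, raises the barrier, counted from the reactant at its lowest located minimum, by 4.2 kcal/mol.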